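Let us put the two partners on the board as they stand at the reactant end, with every bond still as drawn. On the left we have `CC(=O)[C:6]#[N+:1][O-:5]`: an acetyl group on C6, then C6 triply bonded to N1, which carries the formal positive charge, and O5 at the end with the formal negative charge. On the right we have `CC/[CH:4]=[CH:8]\C`, an alkene whose C4 bears the ethyl group and whose C8 bears the methyl group, the two groups on the same side of the double bond.

The product is `CC[C@H:4]1[C:6](C(C)=O)=[N:1][O:5][C@H:8]1C`, a ring of five atoms as drawn. Reading the labels across, C6-C4 forms and O5-C8 forms. The triple bond C6-N1 drops to a double bond, and C4-C8 drops to a single bond. The ring runs C4, C6, N1, O5, C8, and the ethyl and methyl groups end up on neighbouring ring carbons.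

So we have questions for the walk along the path. Where does the transition state lie in the stretch in which the bonds change? How high is it? And do the two new bonds change together, or one after the other?

Before we read anything off, two conventions. On the bonding side, bond orders are Wiberg bond orders in the IAO basis and charges are IAO charges. On the energy side, energies are given in electronic energy at B3LYP-D3(BJ)/def2-SVP in the gas phase, unless something else is named, and a barrier is counted from the complex of the two partners.

Now we walk. What we want to watch at each stop is the pair of gaps between the partners, carbon to carbon on one side of the ring and oxygen to carbon on the other, along with the energy. We stop at the top of the profile, where at 25% of the stretch of the path in which the bonds change the electronic energy at B3LYP-D3(BJ)/def2-SVP in the gas phase is 12.7 kcal/mol above the complex of the two partners, with C6-C4 at 2.25 Å (bond order 0.24), O5-C8 at 2.57 Å (0.14). As to the place of the saddle point itself, the transition state lies at 26% of the stretch of the path in which the bonds change.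

That gives us the height as well. The climb comes out as a 12.7 kcal/mol barrier in electronic energy above the complex of the two partners at B3LYP-D3(BJ)/def2-SVP in the gas phase. On the same geometries we also have a 15.8 kcal/mol barrier in electronic energy above the complex of the two partners at ωB97M-V/def2-TZVP//B3LYP-D3(BJ)/def2-SVP in the gas phase.

Next we move on past the top and look again at the same two gaps, and at what the energy is doing by the middle of the stretch. In the calculation, at 51% of the stretch of the path in which the bonds change the electronic energy at B3LYP-D3(BJ)/def2-SVP in the gas phase is 5.1 kcal/mol above the complex of the two partners, with C6-C4 at 1.90 Å (bond order 0.64), O5-C8 at 2.31 Å (0.38).

That leaves the question of sequence, and for it we want a marker for each new bond on its own. For the carbon-carbon bond, C6-C4 reaches half of its change at 41% of the stretch of the path in which the bonds change. For the oxygen-carbon bond, O5-C8 reaches half of its change at 57% of that stretch. As for the sequence, along the path C6-C4 changes before O5-C8.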